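Groups first. In `O=[C:2]1[CH:5]=[C:9](Oc2ccccc2)[C@@H:4]1Cl` the carbonyl oxygen sits on C2, the chlorine and one hydrogen sit on C4, and the phenoxy group sits on C9. C5 carries one hydrogen. The ring has four atoms, all of them carbon, and C4 is bonded to both C2 and C9.

Now I write out the whole step: `O=[C:2]1[CH:5]=[C:9](Oc2ccccc2)[C@@H:4]1Cl>>O=[C:2]=[CH:5]/[C:9](Oc1ccccc1)=[CH:4]/Cl`. I go through the bonds one by one. C2-C4 breaks. C2-C5 rises to a double bond. C9-C4 rises to a double bond. C5-C9 drops to a single bond. The ring is gone on the right-hand side.

The step drawn here, read from left to right, is an electrocyclic ring opening of a cyclobutenone to a vinylketene.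

I fix the structures next. The saddle point and the minima on both sides were optimised at B3LYP-D3(BJ)/def2-SVP, and every other level is a single point on those structures. Two questions are open. How high is this saddle point above the reactant? How far does that number differ from level to level?

I settle the convention: what follows is electronic energy at B3LYP-D3(BJ)/def2-SVP in the gas phase wherever nothing else is named, with each barrier counted from the reactant at its lowest located minimum. My starting number is a 20.9 kcal/mol barrier in electronic energy above the reactant at its lowest located minimum at B3LYP-D3(BJ)/def2-SVP in the gas phase.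

I take the other levels one basis set after another. The single points open with a 25.2 kcal/mol barrier in electronic energy above the reactant at its lowest located minimum at M06-2X/6-31G(d)//B3LYP-D3(BJ)/def2-SVP in the gas phase. Next stands a 24.2 kcal/mol barrier in electronic energy above the reactant at its lowest located minimum at M06-2X/6-311+G(d,p)//B3LYP-D3(BJ)/def2-SVP in the gas phase. Then I reach a 23.7 kcal/mol barrier in electronic energy above the reactant at its lowest located minimum at M06-2X/def2-TZVP//B3LYP-D3(BJ)/def2-SVP in the gas phase. Now I switch functional and find a 22.8 kcal/mol barrier in electronic energy above the reactant at its lowest located minimum at PBE0-D3(BJ)/def2-TZVP//B3LYP-D3(BJ)/def2-SVP in the gas phase. I close the barriers with a 24.4 kcal/mol barrier in electronic energy above the reactant at its lowest located minimum at ωB97M-V/def2-TZVP//B3LYP-D3(BJ)/def2-SVP in the gas phase.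

Now the two ends of the step. What separates the open chain from the ring? I start at the geometry's own level, with a reaction energy in electronic energy between the separate, relaxed molecules of the two sides at B3LYP-D3(BJ)/def2-SVP in the gas phase that comes to 0.7 kcal/mol. The same order of levels gives a reaction energy in electronic energy between the separate, relaxed molecules of the two sides at M06-2X/6-31G(d)//B3LYP-D3(BJ)/def2-SVP in the gas phase that comes to 3.8 kcal/mol. After it I write down a reaction energy in electronic energy between the separate, relaxed molecules of the two sides at M06-2X/6-311+G(d,p)//B3LYP-D3(BJ)/def2-SVP in the gas phase that comes to 2.3 kcal/mol. Then I have a reaction energy in electronic energy between the separate, relaxed molecules of the two sides at M06-2X/def2-TZVP//B3LYP-D3(BJ)/def2-SVP in the gas phase that comes to 0.9 kcal/mol. The next functional brings a reaction energy in electronic energy between the separate, relaxed molecules of the two sides at PBE0-D3(BJ)/def2-TZVP//B3LYP-D3(BJ)/def2-SVP in the gas phase that comes to 4.6 kcal/mol. My list of ends closes with a reaction energy in electronic energy between the separate, relaxed molecules of the two sides at ωB97M-V/def2-TZVP//B3LYP-D3(BJ)/def2-SVP in the gas phase that comes to 3.3 kcal/mol.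

Back to the saddle point. How far does each level stand from my starting barrier? I keep the same order. I begin again with the basis set I began with: set against B3LYP-D3(BJ)/def2-SVP, M06-2X/6-31G(d)//B3LYP-D3(BJ)/def2-SVP raises the barrier, counted from the reactant at its lowest located minimum, by 4.3 kcal/mol, both in electronic energy in the gas phase. On to the next basis set: set against B3LYP-D3(BJ)/def2-SVP, M06-2X/6-311+G(d,p)//B3LYP-D3(BJ)/def2-SVP raises the barrier, counted from the reactant at its lowest located minimum, by 3.3 kcal/mol, both in electronic energy in the gas phase. Then the third basis set: set against B3LYP-D3(BJ)/def2-SVP, M06-2X/def2-TZVP//B3LYP-D3(BJ)/def2-SVP raises the barrier, counted from the reactant at its lowest located minimum, by 2.8 kcal/mol, both in electronic energy in the gas phase. I change functional here: set against B3LYP-D3(BJ)/def2-SVP, PBE0-D3(BJ)/def2-TZVP//B3LYP-D3(BJ)/def2-SVP raises the barrier, counted from the reactant at its lowest located minimum, by 1.9 kcal/mol, both in electronic energy in the gas phase. One level remains: set against B3LYP-D3(BJ)/def2-SVP, ωB97M-V/def2-TZVP//B3LYP-D3(BJ)/def2-SVP raises the barrier, counted from the reactant at its lowest located minimum, by 3.5 kcal/mol, both in electronic energy in the gas phase.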